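`C[C:2]1=[C:4](c2cccc(Cl)c2)[CH2:9][S:1](=O)(=O)[CH2:7]1`

Two bonds have to be broken: C9-S1 and C7-S1, the two links that hold the sulfur in the ring. Three more bonds change their order as drawn. C9-C4 rises to a double bond, C2-C7 rises to a double bond, and C4-C2 drops to a single bond.

The reactant, `C[C:2]1=[C:4](c2cccc(Cl)c2)[CH2:9][S:1](=O)(=O)[CH2:7]1`, is a five-membered ring of one sulfur and four carbons. S1 carries two oxygens and is bonded to the methylene carbons C7 and C9. C2 bears the methyl group, C4 bears the chlorophenyl group, and the ring's double bond joins C2 and C4. On the other side stand the diene `C=C(C)C(=C)c1cccc(Cl)c1` and the departed sulfur with its two oxygens, `O=S=O`.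

The step drawn here, read from left to right, is a cheletropic loss of sulfur dioxide from a 3-sulfolene to a diene.

Where do the structures of this step come from? The saddle point and the minima on both sides were optimised at B3LYP-D3(BJ)/def2-SVP in gas phase, and that is the geometry's own level. Each of the other levels, B3LYP/def2-SVP, PBE0-D3(BJ)/def2-SVP and ωB97X-D/def2-SVP, is a single point on those geometries. Throughout, energies are given in electronic energy at B3LYP-D3(BJ)/def2-SVP in the gas phase, unless something else is named, and a barrier is counted from the reactant at its lowest located minimum.

What happens to the barrier when the level changes and the structures stay as they are? Take first the level whose name differs from the geometry's own by the dispersion label alone. In electronic energy in the gas phase, the change from B3LYP-D3(BJ)/def2-SVP to B3LYP/def2-SVP//B3LYP-D3(BJ)/def2-SVP moves the barrier, counted from the reactant at its lowest located minimum, by 0.9 kcal/mol, which counts as about the same.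

The second level to try carries another name. In electronic energy in the gas phase, the change from B3LYP-D3(BJ)/def2-SVP to PBE0-D3(BJ)/def2-SVP//B3LYP-D3(BJ)/def2-SVP raises the barrier, counted from the reactant at its lowest located minimum, by 7.8 kcal/mol.

The third has a name of its own again. In electronic energy in the gas phase, the change from B3LYP-D3(BJ)/def2-SVP to ωB97X-D/def2-SVP//B3LYP-D3(BJ)/def2-SVP raises the barrier, counted from the reactant at its lowest located minimum, by 9.0 kcal/mol.

How high, then, does the saddle point stand at each level, taken in the same order? On the geometries optimised at B3LYP-D3(BJ)/def2-SVP, the saddle point's and those of the minima on both sides, the barrier in electronic energy above the reactant at its lowest located minimum in the gas phase comes to 20.5 kcal/mol at B3LYP-D3(BJ)/def2-SVP, 21.4 kcal/mol at B3LYP/def2-SVP, 28.2 kcal/mol at PBE0-D3(BJ)/def2-SVP and 29.4 kcal/mol at ωB97X-D/def2-SVP.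

One question remains: what energy separates the ring from the diene and the departed sulfur dioxide at each of these levels? The calculation has a 10.2 kcal/mol reaction energy in electronic energy between the separate, relaxed molecules of the two sides at B3LYP-D3(BJ)/def2-SVP in the gas phase. Beside it stands a 3.7 kcal/mol reaction energy in electronic energy between the separate, relaxed molecules of the two sides at B3LYP/def2-SVP//B3LYP-D3(BJ)/def2-SVP in the gas phase. Next comes a 22.1 kcal/mol reaction energy in electronic energy between the separate, relaxed molecules of the two sides at PBE0-D3(BJ)/def2-SVP//B3LYP-D3(BJ)/def2-SVP in the gas phase. The fourth entry is a 14.7 kcal/mol reaction energy in electronic energy between the separate, relaxed molecules of the two sides at ωB97X-D/def2-SVP//B3LYP-D3(BJ)/def2-SVP in the gas phase.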